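I start with what sits on the reacting atoms. One partner stays the same in all six members: `[CH2:8]=[S+:4][O-:5]`. I read a methylene end at C8, then S4, then O5, with a positive charge drawn on S4 and a negative charge on O5. The other partner is an alkyne, here `C[C:6]#[C:2]c1cccc(C#N)c1` from the 3-cyanophenyl member. C6 bears a methyl group. C2 bears the group that varies. Every member uses this numbering, so one naming of the atoms serves me throughout.

Now I write out the whole step for that member: `[CH2:8]=[S+:4][O-:5].C[C:6]#[C:2]c1cccc(C#N)c1>>C[C:6]1=[C:2](c2cccc(C#N)c2)[O:5][S:4][CH2:8]1`. Two bonds form, C8-C6 and O5-C2. C8-S4 drops to a single bond. C6 and C2 are joined by a triple bond in the alkyne and by a double bond in the product. I walk round the product ring as drawn: C2, C6, C8, S4, O5, and back to C2. That makes five atoms. At the transition state the reacting atoms form a ring of five atoms in every member. Ring size gives me no way to sort the members. The atom that takes up the new bond to O5 is C2 each time, so that gives me no way either.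

The difference lies in the group on C2, directly on one end of a forming bond. I sort the members by the atom attached to C2. In one group that atom belongs to a six-membered ring. `C[C:6]#[C:2]c1cccc(C#N)c1` and `C[C:6]#[C:2]c1ccc(C#N)cc1` each carry a cyano group on a benzene ring, at different places. `C[C:6]#[C:2]c1cc(F)cc(F)c1` carries two fluorines on its benzene ring. `C[C:6]#[C:2]c1ccccn1` has a ring nitrogen right next to the carbon attached to C2. In the other group that atom is a saturated carbon with fluorines on it: three in `CC#CC(F)(F)F`, and two plus a hydrogen in `CC#CC(F)F`.

So I have two groups as drawn, and three open questions. How high is the climb for each member? What else changes from member to member along with it? Which new bond has come further at the transition state?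

I begin with the climb. What follows is electronic energy at ωB97M-V/def2-TZVP on geometries from B3LYP-D3(BJ)/def2-SVP in the gas phase wherever nothing else is named, with each barrier counted from the complex of the two partners. I set the 3-cyanophenyl member beside the trifluoromethyl member: the barrier in electronic energy above the complex of the two partners at ωB97M-V/def2-TZVP//B3LYP-D3(BJ)/def2-SVP in the gas phase for the trifluoromethyl member, 25.2 kcal/mol, is lower than that for the 3-cyanophenyl member, 27.3 kcal/mol. The next pair is the 4-cyanophenyl and 2-pyridyl members: the barrier in electronic energy above the complex of the two partners at ωB97M-V/def2-TZVP//B3LYP-D3(BJ)/def2-SVP in the gas phase for the 4-cyanophenyl member, 27.3 kcal/mol, and that for the 2-pyridyl member, 27.0 kcal/mol, are about the same. The last pair joins one member from each group: the barrier in electronic energy above the complex of the two partners at ωB97M-V/def2-TZVP//B3LYP-D3(BJ)/def2-SVP in the gas phase for the 3,5-difluorophenyl member, 27.4 kcal/mol, is higher than that for the difluoromethyl member, 26.1 kcal/mol. Across all six I find a range of 2.2 kcal/mol between the lowest and the highest value of the barrier in electronic energy above the complex of the two partners at ωB97M-V/def2-TZVP//B3LYP-D3(BJ)/def2-SVP in the gas phase in the series.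

Now the reaction energies. Where does each product lie on the energy scale? For the two cyano members I note a reaction energy of -45.2 kcal/mol in electronic energy between the minima at the two ends of the path at ωB97M-V/def2-TZVP//B3LYP-D3(BJ)/def2-SVP in the gas phase for the 3-cyanophenyl member and a reaction energy of -45.1 kcal/mol in electronic energy between the minima at the two ends of the path at ωB97M-V/def2-TZVP//B3LYP-D3(BJ)/def2-SVP in the gas phase for the 4-cyanophenyl member. The two groups with a saturated carbon on C2 give a reaction energy of -48.4 kcal/mol in electronic energy between the minima at the two ends of the path at ωB97M-V/def2-TZVP//B3LYP-D3(BJ)/def2-SVP in the gas phase for the trifluoromethyl member and a reaction energy of -46.9 kcal/mol in electronic energy between the minima at the two ends of the path at ωB97M-V/def2-TZVP//B3LYP-D3(BJ)/def2-SVP in the gas phase for the difluoromethyl member. That leaves a reaction energy of -47.7 kcal/mol in electronic energy between the minima at the two ends of the path at ωB97M-V/def2-TZVP//B3LYP-D3(BJ)/def2-SVP in the gas phase for the 2-pyridyl member and a reaction energy of -45.5 kcal/mol in electronic energy between the minima at the two ends of the path at ωB97M-V/def2-TZVP//B3LYP-D3(BJ)/def2-SVP in the gas phase for the 3,5-difluorophenyl member. Does the reaction energy go along with the barrier here?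

Among the six members, in every pair that differs in both, the lower barrier in electronic energy above the complex of the two partners at ωB97M-V/def2-TZVP//B3LYP-D3(BJ)/def2-SVP in the gas phase goes with the lower reaction energy between the minima at the two ends of the path; in one further pair the barrier differs though the reaction energy does not.

The O5-C2 distance at each transition state comes next. This contact ends on the atom that carries the varied group, so I look at it for all six. The optimised structures have an O5-C2 distance of 2.52 Å at the transition state of the 3-cyanophenyl member, an O5-C2 distance of 2.58 Å at the transition state of the 4-cyanophenyl member and an O5-C2 distance of 2.49 Å at the transition state of the 2-pyridyl member. The other three have an O5-C2 distance of 2.14 Å at the transition state of the trifluoromethyl member, an O5-C2 distance of 2.20 Å at the transition state of the difluoromethyl member and an O5-C2 distance of 2.55 Å at the transition state of the 3,5-difluorophenyl member. Does this distance go along with the barrier?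

Among the six members, in every pair that differs in both, the lower barrier in electronic energy above the complex of the two partners at ωB97M-V/def2-TZVP//B3LYP-D3(BJ)/def2-SVP in the gas phase goes with the shorter O5-C2 distance at the transition state.

Now the bond orders. The bond orders are of Wiberg's kind, in the IAO basis, at B3LYP-D3(BJ)/def2-SVP. Where on the path does the saddle point stand? The transition state is early in all six members. How far have the new bonds come on average? I take one member from each group. The two forming bonds have made 30% of their change in bond order on average at the transition state of the trifluoromethyl member. In the other group, the two forming bonds have made 29% of their change in bond order on average at the transition state of the 3,5-difluorophenyl member.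

Which of the two new bonds has come further? I ask this of the ring-bearing members. At the transition state of the 3-cyanophenyl member, C8-C6 is further along than O5-C2, and C8-C6 is further along than O5-C2 at the transition state of the 4-cyanophenyl member. Likewise, at the transition state of the 2-pyridyl member, C8-C6 is further along than O5-C2, and at the transition state of the 3,5-difluorophenyl member, O5-C2 is less advanced than C8-C6.

Now I take each new bond on its own, with all six members at once. In rising order of the share of its change in bond order that O5-C2 has made at the transition state: the 4-cyanophenyl member, 16%, and the 3,5-difluorophenyl member, 17%, and the 3-cyanophenyl member, 17%, and the 2-pyridyl member, 18%, about the same; the difluoromethyl member, 26%, and the trifluoromethyl member, 27%, about the same. In rising order of the share of its change in bond order that C8-C6 has made at the transition state: the trifluoromethyl member, 33%, and the difluoromethyl member, 35%, about the same; the 2-pyridyl member, 41%, and the 3-cyanophenyl member, 41%, and the 3,5-difluorophenyl member, 42%, and the 4-cyanophenyl member, 42%, about the same. Does the share of C8-C6 go along with the barrier?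

Among the six members, in every pair that differs in both, the lower barrier in electronic energy above the complex of the two partners at ωB97M-V/def2-TZVP//B3LYP-D3(BJ)/def2-SVP in the gas phase goes with the smaller share of its change in bond order that C8-C6 has made at the transition state.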